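Look at the two molecules as drawn, and begin with what sits on the atoms that will react. In `CC(=O)[CH:9]=[N+:5]=[N-:6]` the carbon C9 carries an acetyl group and one hydrogen, and it is bonded to N5, which is bonded to the terminal N6. In `c1coc(C[C:4]#[CH:7])n1` the triple bond runs between C4 and C7: C7 carries a hydrogen, and C4 carries a methylene group linked to an oxazole ring.

What can these two do? The three atoms C9, N5 and N6 can add across C4 and C7 to close a ring of five atoms, and there are two ways to pair the ends. Here is one way, the path called substituted carbon at carbon: `CC(=O)[CH:9]=[N+:5]=[N-:6].c1coc(C[C:4]#[CH:7])n1>>CC(=O)[C@H:9]1[N:5]=[N:6][CH:7]=[C:4]1Cc1ncco1`. C9-C4 forms and N6-C7 forms, giving `CC(=O)[C@H:9]1[N:5]=[N:6][CH:7]=[C:4]1Cc1ncco1`. The other way is the path called substituted carbon at nitrogen: C9-C7 forms and N6-C4 forms, giving `CC(=O)[C@H:9]1[CH:7]=[C:4](Cc2ncco2)[N:6]=[N:5]1`. On both paths C9-N5 drops to a single bond and C4-C7 drops to a double bond.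

Which pairing would you bet on from the structures alone? The forecaster reasoned that C9 would be the nucleophilic end of the diazo unit and N6 the electrophilic end. It reasoned that the arm on C4 would behave like a weakly pulling alkyl group. The forecaster thought that the empty orbital of the alkyne would have its larger coefficient on C7, and that C7 would also be the terminus most open to attack. The forecaster argued that joining C9 to C7 would pair the nucleophilic end with that terminus and would keep the acetyl-bearing carbon away from the arm on C4. The forecaster expected that the substituted carbon at nitrogen path would have the lower barrier.

Energies are given in electronic energy at ωB97M-V/def2-TZVP//B3LYP-D3(BJ)/def2-SVP in the gas phase and a barrier is counted from the separated molecules, unless something else is named. The blind forecast that the substituted carbon at nitrogen path would have the lower barrier does not hold: the barrier in electronic energy above the separated molecules at ωB97M-V/def2-TZVP//B3LYP-D3(BJ)/def2-SVP in the gas phase on the substituted carbon at carbon path, 16.9 kcal/mol, and that on the substituted carbon at nitrogen path, 15.9 kcal/mol, are about the same.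

How do the two transition states look? At each of them the reacting atoms form a ring of five atoms, and the carbonyl group on C9 is s-trans. By bond order is meant the Wiberg bond order in the IAO basis, by charge the IAO charge, at B3LYP-D3(BJ)/def2-SVP. The transition state is early in both paths. On the path called substituted carbon at carbon you can follow both new bonds. C9-C4 stands at 29% of its change in bond order at the transition state of the substituted carbon at carbon path, and N6-C7 stands at 28% of its change in bond order. C9-C4 and N6-C7 are about equally far along at the transition state of the substituted carbon at carbon path. Now turn to the other path. C9-C7 stands at 32% of its change in bond order at the transition state of the substituted carbon at nitrogen path, and N6-C4 stands at 25% of its change in bond order.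

Where does that leave the two barriers? The barrier in electronic energy above the separated molecules at ωB97M-V/def2-TZVP//B3LYP-D3(BJ)/def2-SVP in the gas phase of the substituted carbon at nitrogen path and that of the substituted carbon at carbon path lie 1.0 kcal/mol apart, which counts as about the same. The substituted carbon at nitrogen path and the substituted carbon at carbon path lie too close to name a winner.

What about charge at the transition state? The two paths are about the same in the charge on C9 and the charge on N6, all at the transition state. Now look at the two alkyne carbons, path by path. The calculation has -0.04 e on C4 at the transition state of the substituted carbon at carbon path and -0.24 e on C7. For the other path it has -0.22 e on C7 at the transition state of the substituted carbon at nitrogen path and -0.05 e on C4.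

How do the products compare in energy? The reaction energy in electronic energy between the separate, relaxed molecules of the two sides at ωB97M-V/def2-TZVP//B3LYP-D3(BJ)/def2-SVP in the gas phase on the substituted carbon at carbon path, -52.6 kcal/mol, and that on the substituted carbon at nitrogen path, -51.9 kcal/mol, are about the same. And with the method that supplied the geometries, what do the barriers look like? The barrier in electronic energy above the separated molecules at B3LYP-D3(BJ)/def2-SVP in the gas phase on the substituted carbon at carbon path, 11.3 kcal/mol, and that on the substituted carbon at nitrogen path, 11.4 kcal/mol, are about the same.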